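I look at the structures as drawn: `CO[c:3]1[cH:5][cH:8]o[cH:7]1.Fc1c(F)c(F)c(C[CH:6]=[O:4])c(F)c1F>>CO[C:3]1=[CH:5][C@@H:8]2O[C@H:7]1[C@@H:6](Cc1c(F)c(F)c(F)c(F)c1F)[O:4]2`. On the left, C3 carries the methoxy group. Its neighbours in the ring are C5 and C7. The ring oxygen is bonded to C7 and C8. In the partner, C6 is the aldehyde carbon, double-bonded to O4, and a methylene links C6 to the pentafluorophenyl group.

As drawn, from left to right, this step is a hetero-Diels-Alder reaction of a diene with a heterodienophile.

I commit to the bonds. C7-C6 forms and C8-O4 forms. C3-C5 rises to a double bond. C6-O4 drops to a single bond. The ring oxygen stays bonded to C7 and C8, so it becomes a one-atom bridge.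

Now the forecaster. The forecaster reasoned that the stabilization of the ring and the carbonyl pi bond would both be spent to gain two sigma bonds. It expected the product to lie below the separated molecules, with the bicyclic skeleton eating into the gain. The forecaster reasoned that the methoxy group would make C7 the nucleophilic site. It reasoned that the pentafluorophenyl group would make C6 a better electrophile. The forecaster expected the cost of disrupting the ring and the carbonyl to keep the barrier up, with the aldehyde helped only inductively.

I need a height now. Unless something else is named, an energy here is an electronic energy at ωB97M-V/def2-TZVP on geometries from B3LYP-D3(BJ)/def2-SVP in the gas phase and a barrier is counted from the separated molecules. The saddle point stands at a 17.0 kcal/mol barrier above the separated molecules, in electronic energy at ωB97M-V/def2-TZVP//B3LYP-D3(BJ)/def2-SVP in the gas phase. As for that height, the blind forecast of 26.0 kcal/mol for the barrier in electronic energy above the separated molecules at ωB97M-V/def2-TZVP//B3LYP-D3(BJ)/def2-SVP in the gas phase came out 9.0 kcal/mol too high.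

I move on through the kinds of energy, one at a time. Next comes a 19.1 kcal/mol barrier above the separated molecules, in electronic energy with zero-point energy at ωB97M-V/def2-TZVP//B3LYP-D3(BJ)/def2-SVP in the gas phase. One step on, I write down an 18.3 kcal/mol barrier above the separated molecules, in enthalpy at ωB97M-V/def2-TZVP//B3LYP-D3(BJ)/def2-SVP in the gas phase. The step after that brings a 33.2 kcal/mol barrier above the separated molecules, in free energy (harmonic, 1 atm) at ωB97M-V/def2-TZVP//B3LYP-D3(BJ)/def2-SVP in the gas phase. The low modes get their own treatment, and I arrive at a 34.0 kcal/mol barrier above the separated molecules, in free energy (low modes after Grimme, 1 atm) at ωB97M-V/def2-TZVP//B3LYP-D3(BJ)/def2-SVP in the gas phase.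

One choice remains. The standard state of a dissolved species' free energy is the reference concentration at which each species is counted. Changing to that reference, I land on a 31.3 kcal/mol barrier above the separated molecules, in free energy (harmonic, 1 M) at ωB97M-V/def2-TZVP//B3LYP-D3(BJ)/def2-SVP in the gas phase. With the low modes treated as before, I reach a 32.2 kcal/mol barrier above the separated molecules, in free energy (low modes after Grimme, 1 M) at ωB97M-V/def2-TZVP//B3LYP-D3(BJ)/def2-SVP in the gas phase.

Now I go to where the step leads. The path ends at a reaction energy of -2.2 kcal/mol between the minima at the two ends of the path, in electronic energy at ωB97M-V/def2-TZVP//B3LYP-D3(BJ)/def2-SVP in the gas phase. I also note a reaction energy of 4.3 kcal/mol between the minima at the two ends of the path, in electronic energy at B3LYP-D3(BJ)/def2-SVP in the gas phase. I also have a reaction energy of -6.3 kcal/mol between the separate, relaxed molecules of the two sides, in electronic energy at ωB97M-V/def2-TZVP//B3LYP-D3(BJ)/def2-SVP in the gas phase. For the energy of the whole step, the blind forecast of -4.0 kcal/mol for the reaction energy in electronic energy between the separate, relaxed molecules of the two sides at ωB97M-V/def2-TZVP//B3LYP-D3(BJ)/def2-SVP in the gas phase came out 2.3 kcal/mol too high.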